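`Cl[c:6]1o[cH:7][cH:2][cH:5]1.O=C/[CH:3]=[CH:4]/Cl`

On seeing the structures, the forecaster thought of a cycloaddition in which both new carbon-carbon bonds would close within one transition state. The five-membered oxygen ring would supply four carbons, with C6 and C7 as its ends. The double bond C4-C3 of the chlorinated enal would supply the other two. The forecaster reasoned that the ring oxygen would end up as a bridge in the product. It reasoned that the furan would give up its special cyclic stabilisation on the way, and that this should keep the barrier above that of an open-chain diene.

How would the two new bonds differ? The forecaster argued that the aldehyde group next to C3 would pull electron density away, so that C4 should be the electrophilic end. The forecaster judged that the two chlorine atoms meeting at C6 and C4 would stretch that contact somewhat. Even so, C6-C4 was expected to be the shorter of the two contacts and C7-C3 the longer.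

How high should the climb be? The forecaster pictured the unsubstituted parent pair as a base and expected penalties for the chlorine on the ring and for the meeting of the two chlorines. The saddle point was expected to stand midway along the path.

Now the names and the shape. In what follows, partner A is `Cl[c:6]1[cH:5][cH:2][cH:7]o1`, which bears C2, C5, C6 and C7, and partner B is `O=C/[CH:3]=[CH:4]/Cl`, which bears C3 and C4. The full reaction is `Cl[c:6]1o[cH:7][cH:2][cH:5]1.O=C/[CH:3]=[CH:4]/Cl>>O=C[C@@H:3]1[C@@H:7]2O[C@@:6](Cl)([CH:5]=[CH:2]2)[C@H:4]1Cl`, and the located saddle point is exo, with the aldehyde carbonyl group s-cis to the reacting double bond beside it and the reacting atoms in a ring of six.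

What is the distance at the chlorine-bearing contact? The optimised saddle point has C6-C4 at 1.98 Å at the transition state. The forecast of 2.18 Å for C6-C4 came out 0.20 Å too long.

And the other contact? There the same structure shows C7-C3 at 2.32 Å. On this bond, the forecast of 2.32 Å for C7-C3 came out exactly right, which counts as a hit.

How far have the bonds come? One convention is needed here: by bond order is meant the Wiberg bond order in the IAO basis, by charge the IAO charge, at B3LYP-D3(BJ)/def2-SVP. On that scale C6-C4 stands at 53% of its change in bond order at the transition state, while C7-C3 stands at 34% of its change in bond order. For the pair, the two forming bonds have made 43% of their change in bond order on average. As to where the saddle point stands on the path, the blind forecast that the transition state would be central holds: the transition state is central.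

What does it cost to bend the two molecules into this shape? For all energies, energies are given in electronic energy at PBE0-D3(BJ)/def2-TZVP//B3LYP-D3(BJ)/def2-SVP in the gas phase, unless something else is named, and a barrier is counted from the separated molecules. The analysis finds that the electronic distortion energy of partner B at B3LYP-D3(BJ)/def2-SVP in the gas phase, 15.8 kcal/mol, is smaller than that of partner A, 21.6 kcal/mol. Against these costs stands an electronic interaction energy of -20.9 kcal/mol between the two distorted partners at the transition state at B3LYP-D3(BJ)/def2-SVP in the gas phase.

How high is the barrier, then? With the structures unchanged, other functionals can be asked as well: keeping the structures of the saddle point and of the minima on both sides as B3LYP-D3(BJ)/def2-SVP gave them, the barrier in electronic energy above the separated molecules in the gas phase is 16.4 kcal/mol at B3LYP-D3(BJ)/def2-SVP, 25.8 kcal/mol at B3LYP/6-31G(d), 16.8 kcal/mol at M06-2X/6-31G(d), 24.1 kcal/mol at ωB97X-D/def2-TZVP and 17.2 kcal/mol at PBE0-D3(BJ)/def2-TZVP. Concerning the height, the blind forecast of 19.0 kcal/mol for the barrier in electronic energy above the separated molecules at PBE0-D3(BJ)/def2-TZVP//B3LYP-D3(BJ)/def2-SVP in the gas phase came out 1.8 kcal/mol too high, which counts as a hit.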